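Let us put both partners on the board and read what is drawn. The one on the left is `COC(=O)[N-:9][N+:6](C)=[CH2:4]`. Its methylene end C4 is double-bonded to N6, which carries a formal positive charge and a methyl group. Next to N6 sits N9, with a formal negative charge and the carbonyl of a methyl carbamate group directly attached. The one on the right is `NC(=O)[CH:1]=[CH2:8]`, a terminal alkene. C8 is its unsubstituted methylene end, and C1 bears the primary amide group.

Now the product, `COC(=O)[N:9]1[N:6](C)[CH2:4][CH2:8][C@H:1]1C(N)=O`. It is a five-membered ring with two adjacent nitrogens. Tracing it round, we go from N9 to N6, to C4, to C8, to C1 and back to N9. Two bonds form to close it: C4-C8 is a new bond between the two methylene carbons, and N9-C1 is a new bond between the carbamate nitrogen and the amide-bearing carbon. In the drawing C4-N6 drops to a single bond, and C8-C1 drops to a single bond as well. Both formal charges are gone in the product. C1 becomes a stereocentre. The transition state we are discussing is the exo one, with the amide carbonyl group s-cis to the reacting C8-C1 double bond.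

What is open? Where along the path does the transition state lie? How high is it? Do the bond changes come in one sweep, or with a pause between them? And how far apart are the reacting atoms at the two ends of the stretch?

Two conventions go up in the corner of the board. For anything said on the bonds, bond orders are Wiberg bond orders in the IAO basis and charges are IAO charges. For anything said on heights, energies are given in electronic energy at B3LYP-D3(BJ)/def2-SVP in the gas phase, unless something else is named, and a barrier is counted from the complex of the two partners.

We start at the reactant end and look at the two gaps that have to close, carbon to carbon and nitrogen to carbon. In the calculation, 2% into the stretch of the path in which the bonds change, the electronic energy at B3LYP-D3(BJ)/def2-SVP in the gas phase stands at 1.5 kcal/mol above the complex of the two partners; C4-C8 is 2.77 Å long (bond order 0.08), N9-C1 is 2.58 Å long (0.07).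

Next we ask for the top of the profile. On its place, the transition state lies at 35% of the stretch of the path in which the bonds change, and judged by how far the bond changes have come, the transition state is early. The computed climb to it is a 4.3 kcal/mol barrier in electronic energy above the complex of the two partners at B3LYP-D3(BJ)/def2-SVP in the gas phase. Beside it we write the single-point value on the same geometry, a 7.0 kcal/mol barrier in electronic energy above the complex of the two partners at ωB97M-V/def2-TZVP//B3LYP-D3(BJ)/def2-SVP in the gas phase.

Then the question of the sweep. As for the shape of the profile, along the path the bonds change in one stage. For each new bond we can mark where its change reaches the midpoint: C4-C8 is half changed at 46% of the stretch of the path in which the bonds change, and N9-C1 is half changed at 61% of that stretch.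

What remains is the product end. There we look at the same two contacts once more, now as ring bonds, and at the energy of the closing ring. The optimised path shows that 97% into the stretch of the path in which the bonds change, the electronic energy at B3LYP-D3(BJ)/def2-SVP in the gas phase stands at 32.1 kcal/mol below the complex of the two partners; C4-C8 is 1.55 Å long (bond order 0.97), N9-C1 is 1.67 Å long (0.85).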